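Bonds to make and break in `N[C:1](C[CH2:7]O)=[O:6]>>N[C@@:1]1([OH:6])C[C@@H:7]1O`: C1-C7 and O6-H7 form, C7-H7 breaks, C1-O6 drops to a single bond. The steps of its class are taken from two public data sets and computed anew: those in which the same pattern of bonds between the same elements forms, breaks and changes in order.

The reactant, `N[C:1](C[CH2:7]O)=[O:6]`, is a primary amide on an open chain of three carbons, with no formal charge anywhere. C1 is the carbonyl carbon. It has its double bond to O6, a single bond to the amide nitrogen, which carries two hydrogens, and a single bond to a methylene carbon that has no label. That methylene carbon is bonded to C7 on its other side. C7 is the end of the chain: it bears a hydroxyl group and two hydrogens, and one of these two is H7.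

The reacting atoms are four: C1, O6, C7 and H7. C1 and C7 are the two ends of the chain, with the methylene carbon between them; O6 sits on C1 and H7 on C7. At the saddle point these four atoms form a ring of four atoms. H7 leaves C7 and ends up on O6, in the same step in which C1 and C7 become bonded. The bond from C1 to the nitrogen and the bond from C7 to its hydroxyl oxygen stand as single bonds on both sides of the arrow.

The product, `N[C@@:1]1([OH:6])C[C@@H:7]1O`, has a new three-membered ring made of C1, C7 and the methylene carbon. C1 now bears the amino group and a new hydroxyl group, O6 with the former H7; C7 bears its old hydroxyl group and one hydrogen. Both carbons are drawn with defined stereochemistry.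

Barriers from the minimum at the reactant end of the path, in electronic energy, in the gas phase, on geometries optimised at B3LYP-D3(BJ)/def2-SVP. The barrier of this step: 84.3 kcal/mol at B3LYP/def2-SVP; 83.9 kcal/mol at B3LYP-D3(BJ)/def2-SVP; the move, -0.4 kcal/mol. Over 95 steps of the class, computed alike, that change has a median of -0.5 kcal/mol; its middle eight tenths run from -1.4 kcal/mol to 0.0 kcal/mol: this step lies inside that span. The class's median move, -0.5 kcal/mol, is small: what counts on a next step of this class computed alike is the allowance: the barrier at B3LYP/def2-SVP with the median added came within 0.9 kcal/mol of the barrier at B3LYP-D3(BJ)/def2-SVP in eight of ten or more of these steps. For this step the sum is 83.8 kcal/mol and the barrier at B3LYP-D3(BJ)/def2-SVP 83.9 kcal/mol: 0.1 kcal/mol apart, within the allowance; with nothing added the two barriers lie 0.4 kcal/mol apart; this step is itself among the 95 steps counted.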